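`C/[CH:1]=[CH:3]/[CH:6]=[CH2:7].FC(F)(F)c1cccc([CH:4]=[O:8])c1`

The diene carries a methyl group on C1, and its other end, C7, is an unsubstituted methylene. The aldehyde carbon C4 bears an aryl ring with a trifluoromethyl group in the meta position, and O8 is the carbonyl oxygen beside it. The reaction as drawn is `C/[CH:1]=[CH:3]/[CH:6]=[CH2:7].FC(F)(F)c1cccc([CH:4]=[O:8])c1>>C[C@H:1]1[CH:3]=[CH:6][CH2:7][O:8][C@H:4]1c1cccc(C(F)(F)F)c1`. The step drawn here, read from left to right, is a hetero-Diels-Alder reaction of a diene with a heterodienophile. C1-C4 and C7-O8 form, and a six-membered ring containing O8 closes. C3-C6 rises to a double bond. C1-C3 and C6-C7 drop to single bonds, and C4-O8 drops to a single bond.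

From these structures the forecaster reasoned that the methyl group would raise the filled orbital of the diene. It reasoned that the trifluoromethyl group would lower the acceptor orbital of the aldehyde. A carbonyl group should still be a poorer two-atom partner than an alkene. The forecaster judged that the absence of a Lewis acid would add to the barrier. The electron-poor aryl aldehyde should bring that barrier down slightly. For the driving force the forecaster reasoned that two pi bonds would be traded for two sigma bonds. It argued that the strong carbon-oxygen pi bond would be among those lost. It argued that the conjugation of the carbonyl with the ring would be lost too. The step should therefore release less energy than an all-carbon reaction of the same kind.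

One saddle point carries several numbers that can be called its barrier. Unless something else is named, barriers are counted from the separated molecules and given in electronic energy, in the gas phase, at ωB97M-V/def2-TZVP//B3LYP-D3(BJ)/def2-SVP. The calculation places the endo saddle point, with its ring of six reacting atoms, at a 24.5 kcal/mol barrier at ωB97M-V/def2-TZVP//B3LYP-D3(BJ)/def2-SVP in the gas phase, in electronic energy, above the separated molecules. The blind forecast of 29.0 kcal/mol for the barrier in electronic energy above the separated molecules at ωB97M-V/def2-TZVP//B3LYP-D3(BJ)/def2-SVP in the gas phase proved 4.5 kcal/mol too high.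

Zero-point energy comes next, with a 26.6 kcal/mol barrier at ωB97M-V/def2-TZVP//B3LYP-D3(BJ)/def2-SVP in the gas phase, in electronic energy with zero-point energy, above the separated molecules. Enthalpy gives a 25.6 kcal/mol barrier at ωB97M-V/def2-TZVP//B3LYP-D3(BJ)/def2-SVP in the gas phase, in enthalpy, above the separated molecules. Free energy gives a 40.5 kcal/mol barrier at ωB97M-V/def2-TZVP//B3LYP-D3(BJ)/def2-SVP in the gas phase, in free energy (harmonic, 1 atm), above the separated molecules. A separate treatment of the low modes gives a 41.3 kcal/mol barrier at ωB97M-V/def2-TZVP//B3LYP-D3(BJ)/def2-SVP in the gas phase, in free energy (low modes after Grimme, 1 atm), above the separated molecules.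

The standard state of a free energy for dissolved species is the fixed reference concentration at which each reactant is counted. On that footing the harmonic treatment gives a 38.6 kcal/mol barrier at ωB97M-V/def2-TZVP//B3LYP-D3(BJ)/def2-SVP in the gas phase, in free energy (harmonic, 1 M), above the separated molecules. The low-mode treatment then gives a 39.4 kcal/mol barrier at ωB97M-V/def2-TZVP//B3LYP-D3(BJ)/def2-SVP in the gas phase, in free energy (low modes after Grimme, 1 M), above the separated molecules.

The geometries now stay as they are, and only the method of the energy changes. With the saddle point and the minima on both sides kept as optimised at B3LYP-D3(BJ)/def2-SVP, the barrier in electronic energy above the separated molecules in the gas phase comes to 19.1 kcal/mol at B3LYP-D3(BJ)/def2-SVP, 29.9 kcal/mol at B3LYP/6-31G(d), 24.5 kcal/mol at ωB97X-D/6-311+G(d,p), 22.4 kcal/mol at ωB97X-D/def2-SVP and 24.5 kcal/mol at ωB97M-V/def2-TZVP. Set against the geometry's own level, in electronic energy in the gas phase, the change from B3LYP-D3(BJ)/def2-SVP to B3LYP/6-31G(d)//B3LYP-D3(BJ)/def2-SVP raises the barrier, counted from the separated molecules, by 10.8 kcal/mol. In electronic energy in the gas phase, the change from B3LYP-D3(BJ)/def2-SVP to ωB97X-D/6-311+G(d,p)//B3LYP-D3(BJ)/def2-SVP raises the barrier, counted from the separated molecules, by 5.4 kcal/mol, and in electronic energy in the gas phase, the change from B3LYP-D3(BJ)/def2-SVP to ωB97X-D/def2-SVP//B3LYP-D3(BJ)/def2-SVP raises the barrier, counted from the separated molecules, by 3.3 kcal/mol.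

Continuum solvent models come last. At B3LYP-D3(BJ)/def2-SVP, in electronic energy, a conductor-like polarizable continuum model of acetonitrile in place of the gas phase raises the barrier, counted from the separated molecules, by 1.3 kcal/mol. At B3LYP-D3(BJ)/def2-SVP, in electronic energy, the SMD (solvation model based on density) continuum model of acetonitrile in place of the gas phase raises the barrier, counted from the separated molecules, by 1.3 kcal/mol. At B3LYP-D3(BJ)/def2-SVP, in electronic energy, a conductor-like polarizable continuum model of toluene in place of the gas phase moves the barrier, counted from the separated molecules, by 0.7 kcal/mol: the two values count as about the same. At B3LYP-D3(BJ)/def2-SVP, in electronic energy, the SMD (solvation model based on density) continuum model of toluene in place of the gas phase raises the barrier, counted from the separated molecules, by 1.3 kcal/mol.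

The path ends with a reaction energy of -14.9 kcal/mol at ωB97M-V/def2-TZVP//B3LYP-D3(BJ)/def2-SVP in the gas phase, in electronic energy, between the minima at the two ends of the path. The geometry's own level has a reaction energy of -10.6 kcal/mol at B3LYP-D3(BJ)/def2-SVP in the gas phase, in electronic energy, between the minima at the two ends of the path. The calculation also yields a reaction energy of -24.0 kcal/mol at ωB97M-V/def2-TZVP//B3LYP-D3(BJ)/def2-SVP in the gas phase, in electronic energy, between the separate, relaxed molecules of the two sides. The blind forecast of -14.0 kcal/mol for the reaction energy in electronic energy between the separate, relaxed molecules of the two sides at ωB97M-V/def2-TZVP//B3LYP-D3(BJ)/def2-SVP in the gas phase proved 10.0 kcal/mol too high.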